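The bonds to be made and broken can be read off the drawing `C[Si:3](C)(C)[N:6](c1ccc(Br)cc1)[CH:8]=[O:9]>>C[Si:3](C)(C)[O:9]/[CH:8]=[N:6]/c1ccc(Br)cc1`: Si3-O9 forms and Si3-N6 breaks.

The step drawn here, read from left to right, is a 1,3-shift of a silyl group from nitrogen to oxygen.

What is the reactant? It is a formamide whose nitrogen has no hydrogen. N6 carries three groups: the silicon atom Si3, a benzene ring and the formyl carbon C8. The ring bears a bromine atom para to N6.

What sits at silicon? Si3 bears three methyl groups, and its fourth bond is the one to N6. The three methyl groups stay on Si3 in the drawn product, so the step changes only the fourth partner of this atom.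

What sits at the other end of the reacting chain? C8 bears one hydrogen, a single bond to N6 and a double bond to O9. O9 is bound to C8 alone in the reactant. The hydrogen on C8 stays in place.

Which other bonds change? N6-C8 rises to a double bond, and C8-O9 drops to a single bond. That makes four changing bonds among the four atoms Si3, N6, C8 and O9. The benzene ring and its bromine atom take no part in these changes as drawn.

What is new in the product, `C[Si:3](C)(C)[O:9]/[CH:8]=[N:6]/c1ccc(Br)cc1`? O9 now bears silicon as well as C8, and N6 bears only the ring and its double bond to C8. Reactant and product are neutral isomers, with no formal charge on any atom.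

On geometries from B3LYP-D3(BJ)/def2-SVP throughout: electronic energies in the gas phase, with barriers from the reactant at its lowest located minimum. +1.3 kcal/mol: by so much this step's barrier moves from B3LYP/def2-SVP, 18.8 kcal/mol, to B3LYP-D3(BJ)/def2-SVP, 20.1 kcal/mol. Its class, 77 steps computed alike, has a median of +1.0 kcal/mol for that change, with eight of ten from +0.5 kcal/mol to +1.5 kcal/mol: this step lies inside that span. Add the class's median to a barrier at B3LYP/def2-SVP: in eight of ten or more of these steps the sum lay within 0.5 kcal/mol of the barrier at B3LYP-D3(BJ)/def2-SVP; on a next step of the class allow for as much. For this step the sum is 19.8 kcal/mol and the barrier at B3LYP-D3(BJ)/def2-SVP 20.1 kcal/mol: 0.3 kcal/mol apart, within the allowance.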